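Start with what sits on and beside the reacting atoms in this reaction: `c1cncc(C2(c3cccnc3)C[C:7](=[O+:8][O-:3])C2)c1>>c1cncc(C2(c3cccnc3)C[C:7]3(C2)[O:3][O:8]3)c1`. As drawn, from left to right, this step is a closure of a carbonyl oxide to a dioxirane. What is the molecule on the left? It is built on a four-membered carbon ring, a cyclobutane. One ring member is C7, and a methylene group stands on each side of it. Across the ring from C7 lies a quaternary carbon bearing two pyridine rings, each attached through a ring carbon meta to its nitrogen. What hangs on C7? A chain of two oxygens: O8 is drawn with a double bond to C7 and a formal plus charge, and O3, at the free end, carries a formal minus charge. What is the molecule on the right? It is a spiro compound, with a three-membered ring and a four-membered ring sharing one carbon. The shared carbon is C7, and the three-membered ring is made up of C7, O3 and O8. Which bond is new? C7-O3 forms, and it closes that small ring. Which bond is gone? None is broken outright in the drawing, but C7-O8 drops to a single bond. What becomes of the charges? The product is drawn neutral at every atom, with O3 and O8 both free of formal charge, and the two sides have the same atoms in one molecule each.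

Everything here is at B3LYP-D3(BJ)/def2-SVP in the gas phase, the geometries and harmonic frequencies too; both reaction energies are taken between the reactant and the product, each at its lowest located minimum, the reactant side's energy being taken off the product side's; the class is one in which one molecule becomes another; ideal gases, 1 atm for each species, 298.15 K: so the free energies are defined; the entropy term is the step's change of entropy times minus the temperature, and entropy that is lost gives that term a plus sign. A correction of +1.2 kcal/mol leads from this step's reaction energy of -22.3 kcal/mol in electronic energy to -21.1 kcal/mol in free energy. +0.7 kcal/mol is the entropy term by itself: with the count of molecules unchanged, translation carries over and rotation nearly so; what is left of the correction, +0.5 kcal/mol, is zero-point energy and thermal enthalpy. Whatever the class, over 17,607 computed steps in which one molecule becomes another, the largest with 26 non-hydrogen atoms, the corrections centre on a median of +0.1 kcal/mol, with four in five between -1.6 kcal/mol and +3.1 kcal/mol; for any such step of a class not counted here the rule by the count of molecules lets the electronic reaction energy stand as the estimate; margin 3.0 kcal/mol. The 32 steps counted for this class have their median correction at +1.1 kcal/mol, and four in five of the corrections lie between +0.3 kcal/mol and +1.6 kcal/mol; this step lies inside that range. For a further step of the class: add 1.1 kcal/mol to its electronic reaction energy to obtain the one in free energy; margin 0.8 kcal/mol (that range's widest reach from the median: at least four in five of the counted corrections are inside that margin); the two margins come from how far the corrections scatter; the error of the level itself is in neither; the class's margin, 0.8 kcal/mol, is more than half of its median correction's 1.1 kcal/mol: the class's rule tells the sign of the correction rather than its size. This step by the count of molecules: -22.3 kcal/mol unchanged, against -21.1 kcal/mol from the calculation, a gap of 1.2 kcal/mol, inside the count's margin of 3.0 kcal/mol. By the class's rule the estimate is -22.3 kcal/mol plus 1.1 kcal/mol, or -21.2 kcal/mol: a gap of 0.1 kcal/mol to the computed -21.1 kcal/mol, inside that rule's margin of 0.8 kcal/mol; the nearer estimate is the class's.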